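Bonds to track in `C[C:6](=[O:1])[N:8](C)[Si:7](C)(C)C1OCCO1>>C/[C:6]([O:1][Si:7](C)(C)C1OCCO1)=[N:8]\C`: Si7-O1 has to form and Si7-N8 has to break. The step drawn here, read from left to right, is a 1,3-shift of a silyl group from nitrogen to oxygen. The reactant is a tertiary amide of acetic acid. C6 is the carbonyl carbon: it carries a methyl group, a double bond to O1 and a single bond to N8. N8 has three substituents: C6, a methyl group and Si7. Si7 has four single bonds: to N8, to two methyl groups and to a carbon of a five-membered ring. That ring holds two oxygens and three carbons, and the carbon bonded to Si7 stands between the two oxygens. The other two ring carbons are a pair of methylene groups joining the oxygens. Neither structure carries a formal charge. In the reactant O1 has C6 as its one neighbour, and N8 and O1 are both attached to C6. The product is a silyl imidate: O1 now bears Si7, C6-O1 drops to a single bond, N8-C6 rises to a double bond, and N8 bears C6 and its methyl group alone. Both barriers are electronic energies in the gas phase, counted from the reactant at its lowest located minimum, on geometries from B3LYP-D3(BJ)/def2-SVP. This step's barrier reads 16.8 kcal/mol at B3LYP-D3(BJ)/def2-SVP and 16.2 kcal/mol at B3LYP-D3(BJ)/def2-TZVP, a move by -0.6 kcal/mol. Its class, 185 steps computed alike, has a median of -0.5 kcal/mol for that change, with eight of ten from -0.9 kcal/mol to -0.2 kcal/mol: this step lies inside that span. What carries over to a next step computed alike is the barrier at B3LYP-D3(BJ)/def2-SVP plus the class's median, with an allowance of 0.4 kcal/mol, as an estimate of the barrier at B3LYP-D3(BJ)/def2-TZVP: it held in eight of ten or more of these steps. Taken as it is, this step's barrier at B3LYP-D3(BJ)/def2-SVP misses the one at B3LYP-D3(BJ)/def2-TZVP by 0.6 kcal/mol; with the median added it reads 16.3 kcal/mol and misses by 0.1 kcal/mol: within the allowance. This step belongs to the 185 steps counted.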